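As drawn, `N/[C:5]([C:9](O)=[O:1])=[CH:7]\O` carries an amino group and a carboxylic acid group on C5, and a hydroxyl group on C7. The acid carbon C9 bears a hydroxyl group of its own besides the carbonyl oxygen O1. The atoms O1, C9, C5 and C7 form a chain of four with double bonds at both ends. In the product `N[C:5]1=[C:9](O)[O:1][CH:7]1O` the chain has become a ring of four atoms. C7-O1 forms. C5-C7 drops to a single bond, C9-C5 rises to a double bond, and C9-O1 drops to a single bond. As drawn, none of the bonds is broken outright, and the amino group and both hydroxyl groups stay where they were.

The forecaster reasoned that the closure gives up the conjugation of the open chain and a carbon-oxygen double bond in exchange for a small ring. It thought that the amino and hydroxyl groups would help the product only slightly, and it expected a costly climb on that account. The forecaster judged that a product so high in energy should lend its features to the transition state, with the new bond already short there. The twisting of the chain ends and the making of the new bond were expected to run as one continuous motion, without a plateau or a hidden second event.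

Two conventions are needed for following the path. On the energies: unless something else is named, an energy here is an electronic energy at B3LYP-D3(BJ)/def2-SVP in the gas phase, and a barrier is counted from the minimum at the reactant end of the path. On the bonds: bond orders are Wiberg bond orders in the IAO basis.

The quantity to watch is the distance between the chain ends, C7 and O1, and the bond order that goes with it. According to the calculation, 50% into the stretch of the path in which the bonds change, the electronic energy at B3LYP-D3(BJ)/def2-SVP in the gas phase stands at 54.2 kcal/mol above the minimum at the reactant end of the path; C7-O1 is 2.00 Å long (bond order 0.36). How far along is the top? According to the calculation, the transition state comes at 63% of the stretch of the path in which the bonds change. The next thing to look at is the same contact on the product side of the top, where 73% into the stretch of the path in which the bonds change, the electronic energy at B3LYP-D3(BJ)/def2-SVP in the gas phase stands at 54.7 kcal/mol above the minimum at the reactant end of the path; C7-O1 is 1.79 Å long (bond order 0.57).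

On the position of the top: the blind forecast that the transition state would be late does not hold: judged by how far the bond changes have come, the transition state is central. On the form of the path: the forecast that the path would run in one stage holds: the path has a single stage.

There remains the height. For the path itself the calculation gives a barrier of 55.2 kcal/mol in electronic energy above the minimum at the reactant end of the path at B3LYP-D3(BJ)/def2-SVP in the gas phase. A single-point energy on the same geometries gives a barrier of 52.0 kcal/mol in electronic energy above the minimum at the reactant end of the path at ωB97M-V/def2-TZVP//B3LYP-D3(BJ)/def2-SVP in the gas phase. On the height: the blind forecast of 45.0 kcal/mol for the barrier in electronic energy above the minimum at the reactant end of the path at B3LYP-D3(BJ)/def2-SVP in the gas phase came out 10.2 kcal/mol too low.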